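`C1CCC1[C:4](=[O:2])[N:8]1[CH2:1][CH2:7][CH:5]([O:3]c2cc(C)oc(c2)=O)[CH2:9][CH2:6]1`

Beside the moving ring sit a cyclobutyl carbonyl group on N8 and a pyranone ether on C5, as the drawing shows: `C1CCC1[C:4](=[O:2])[N:8]1[CH2:1][CH2:7][CH:5]([O:3]c2cc(C)oc(c2)=O)[CH2:9][CH2:6]1`.

The atoms C9-C6-N8-C1-C7-C5 make up a six-membered ring, and C5-C9 closes it. No bond forms or breaks: this is a piperidine ring moving out of its chair. Every ring atom takes part in the folding, and N8 and C5 stand opposite each other across the ring. Energies and structures are those of a neural network potential named OrbMol v2.

Now the neighbours in detail. C1 and C6 flank N8, while C7 and C9 flank C5, and these four ring carbons carry hydrogens alone. N8 is an amide nitrogen: it is bonded to C4, and C4 carries the carbonyl oxygen O2 and a four-membered carbocycle. C5 carries one hydrogen and O3, the only substituent on the carbon side of the ring. O3 leads out to a six-membered pyranone ring, which bears a methyl group and its own carbonyl.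

The drawing leaves several matters open. How does O3 stand on the starting ring, and is that chair the lower of the pair? What shape does the ring reach at the end of the motion? Does N8 stay flat while the ring folds, and does the amide turn about N8-C4? How far does the pucker of the ring change? What is the barrier, and where does the final form lie?

O3 on C5 is axial in the starting chair. Whether this chair is the lower of the two was not computed. The two minima are a chair and a twist-boat. The inverted chair lies beyond this step and was left out. The sum of the three bond angles at N8 is about 360° in the chair, 360° at the transition state and about 355° in the twist-boat. In the chair the total pucker of the ring is 0.55 Å, at the saddle point 0.56 Å, in the twist-boat 0.76 Å. The twist about N8-C4 (zero when flat) is about 5° in the transition state. The potential was fitted to ωB97M-V in def2-TZVPD.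

The energies answer the last of the open matters. Counting starts at the starting form, in gas-phase electronic energy, where nothing else is named. On its way from the chair, the ring crosses an 8.2 kcal/mol barrier in electronic energy. One starting conformer underlies the barrier. The same passage carries a free energy barrier of 8.2 kcal/mol at 298 K (low modes after Grimme). Counted from the start, the final form is 3.9 kcal/mol higher in electronic energy. The twist-boat faces a return barrier of 4.3 kcal/mol in electronic energy. In free energy at 298 K, end minus start is 4.0 kcal/mol.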